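`C[C:9](=[CH2:6])[C-:5](c1ccc(C#N)cc1)[N+:2](C)=[CH2:7]`

Start with what hangs on the reacting atoms. C5 carries the formal negative charge and a phenyl ring with a cyano group at the para position. Next to it stands N2, which has the formal positive charge and a methyl group and is double-bonded to the methylene end C7. On the other side of C5 stands C9, which bears a methyl group and is double-bonded to a second methylene end, C6. The chain runs C7, N2, C5, C9, C6, and its two methylene carbons are its two ends.

As drawn, the step is `C[C:9](=[CH2:6])[C-:5](c1ccc(C#N)cc1)[N+:2](C)=[CH2:7]>>C[C:9]1=[C:5](c2ccc(C#N)cc2)[N:2](C)[CH2:7][CH2:6]1`. C7-C6 forms, and the product has a ring of five atoms: N2, C5, C9, C6 and C7. C5-C9 rises to a double bond. N2-C7 drops to a single bond, and so does C9-C6. The formal charges are gone from the product, and the aryl group and both methyl groups stay on the atoms that held them. The step drawn here, read from left to right, is a 1,5-electrocyclisation of a C-vinyl azomethine ylide.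

The saddle point and the minima on both sides were optimised at B3LYP-D3(BJ)/def2-SVP. What I want from a computed barrier is a number I can use, and a number always comes with a level attached. How high is the barrier on these structures? How far does that number differ when the energy is taken again at other levels? And what is the reaction energy at each of them?

Energies are given in electronic energy at B3LYP-D3(BJ)/def2-SVP in the gas phase and a barrier is counted from the reactant at its lowest located minimum, unless something else is named. Every other level here is a single point on those optimised structures. Taking them one functional after another, going from B3LYP-D3(BJ)/def2-SVP to B3LYP/6-31G(d)//B3LYP-D3(BJ)/def2-SVP, in electronic energy in the gas phase, moves the barrier, counted from the reactant at its lowest located minimum, by 0.3 kcal/mol: the two values count as about the same. Next, going from B3LYP-D3(BJ)/def2-SVP to B3LYP-D3(BJ)/6-31G(d)//B3LYP-D3(BJ)/def2-SVP, in electronic energy in the gas phase, moves the barrier, counted from the reactant at its lowest located minimum, by 0.2 kcal/mol: the two values count as about the same. Then, going from B3LYP-D3(BJ)/def2-SVP to M06-2X/6-31G(d)//B3LYP-D3(BJ)/def2-SVP, in electronic energy in the gas phase, moves the barrier, counted from the reactant at its lowest located minimum, by 0.6 kcal/mol: the two values count as about the same. Two levels remain, and they share one functional with two basis sets. Going from B3LYP-D3(BJ)/def2-SVP to ωB97X-D/def2-SVP//B3LYP-D3(BJ)/def2-SVP, in electronic energy in the gas phase, moves the barrier, counted from the reactant at its lowest located minimum, by 0.5 kcal/mol: the two values count as about the same. Going from B3LYP-D3(BJ)/def2-SVP to ωB97X-D/def2-TZVP//B3LYP-D3(BJ)/def2-SVP, in electronic energy in the gas phase, moves the barrier, counted from the reactant at its lowest located minimum, by 0.0 kcal/mol: the two values count as about the same.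

Now the barriers themselves, with the geometry's own level at the head and the others in the same order. One set of structures, the saddle point and the minima on both sides as optimised at B3LYP-D3(BJ)/def2-SVP, gives a barrier in electronic energy above the reactant at its lowest located minimum in the gas phase of 12.1 kcal/mol at B3LYP-D3(BJ)/def2-SVP, 12.4 kcal/mol at B3LYP/6-31G(d), 12.3 kcal/mol at B3LYP-D3(BJ)/6-31G(d), 12.7 kcal/mol at M06-2X/6-31G(d), 11.6 kcal/mol at ωB97X-D/def2-SVP and 12.1 kcal/mol at ωB97X-D/def2-TZVP.

The reaction energies come from the minima on both sides. The step comes with a reaction energy that comes to -42.2 kcal/mol in electronic energy between the reactant and the product, each at its lowest located minimum at B3LYP-D3(BJ)/def2-SVP in the gas phase. Next stands a reaction energy that comes to -44.9 kcal/mol in electronic energy between the reactant and the product, each at its lowest located minimum at B3LYP/6-31G(d)//B3LYP-D3(BJ)/def2-SVP in the gas phase. After it comes a reaction energy that comes to -43.9 kcal/mol in electronic energy between the reactant and the product, each at its lowest located minimum at B3LYP-D3(BJ)/6-31G(d)//B3LYP-D3(BJ)/def2-SVP in the gas phase. Then comes a reaction energy that comes to -49.1 kcal/mol in electronic energy between the reactant and the product, each at its lowest located minimum at M06-2X/6-31G(d)//B3LYP-D3(BJ)/def2-SVP in the gas phase. The two levels that share one functional give a reaction energy that comes to -50.9 kcal/mol in electronic energy between the reactant and the product, each at its lowest located minimum at ωB97X-D/def2-SVP//B3LYP-D3(BJ)/def2-SVP in the gas phase and a reaction energy that comes to -48.8 kcal/mol in electronic energy between the reactant and the product, each at its lowest located minimum at ωB97X-D/def2-TZVP//B3LYP-D3(BJ)/def2-SVP in the gas phase.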